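I start with what is drawn: `[CH2:3](OC)C(Nc1cc2-c(ccccc2)c1)=O.C1([N:2]([O:4])C(=O)c2c1cccc2)=O>>c1c(cc2-c1ccccc2)NC([CH:3]OC)=O.C1([N:2]([OH:4])C(=O)c2ccccc21)=O`. On the left, C3 bears H3, a methoxy oxygen and the amide carbonyl carbon. O4 is bonded to N2, and N2 lies in a five-membered ring between two carbonyl groups. On the right, the former H3 is bonded to O4 and C3 has lost it. So C3-H3 breaks and H3-O4 forms. The drawing shows a hydrogen atom transfer to the phthalimide N-oxyl radical.

I turn to the forecast. The forecaster was shown the drawings, the changing bonds, the method and the questions, and no number. The forecaster reasoned that the methoxy oxygen would donate a lone pair into the new radical centre on C3. It expected the amide carbonyl to accept spin density, and it concluded that the C3-H3 bond would be considerably weakened. The forecaster judged the new oxygen-hydrogen bond to be only moderately strong. It concluded that the step should lie close to thermoneutral.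

The barrier comes next. The forecaster argued that the electrophilic oxyl should meet favourable polar character at the saddle point, and that this should lower the barrier somewhat. It thought some binding between the partners might be lost when O4 reaches H3, and that this would raise the barrier. The forecaster assumed that lost zero-point energy in the stretch would offset part of the electronic barrier. It expected free-energy corrections to add a little.

Then the lengths. The forecaster inferred a nearly central transition state from a near-thermoneutral step. It reasoned that the oxygen-hydrogen bond should be the shorter of the two, because the equilibrium oxygen-hydrogen bond is itself shorter.

Now I need energies. Gas-phase free energy (1 atm, 298 K, low modes treated after Grimme) is meant, counted from the partners' complex. The neural network potential OrbMol v2 produced energies and structures. The potential was trained to match ωB97M-V/def2-TZVPD. Electronic energies were corrected by a small network trained on like steps at the potential's target DFT level.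

I commit to the height of the step. The computation gives a 20.5 kcal/mol barrier. The blind forecast of 13.0 kcal/mol for the barrier proved 7.5 kcal/mol too low. This step carries an energy change of 6.1 kcal/mol, between the two end minima, with the products still together as one complex. At this level, and between these minima, the step lies further uphill than the forecaster's near-thermoneutral guess. The start is one located arrangement of the partners, in one conformer, which need not be the lowest.

Now the geometry. I look at O4 and its ring nitrogen. The computed structures have N2-O4 measuring 1.25 Å at the start of the path, an N2-O4 distance of 1.32 Å at the transition state and an N2-O4 distance of 1.36 Å at the end of the path.

I take the breaking bond next. The calculation yields C3-H3 at 1.10 Å in the path's first minimum and a C3-H3 distance of 1.31 Å in the transition state. The forecast of 1.28 Å for C3-H3 was 0.03 Å too short.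

One bond remains, the one that forms. The optimised structures have H3-O4 measuring 1.27 Å at the saddle point and an H3-O4 distance of 0.97 Å at the product end of the path. The blind forecast of 1.22 Å for H3-O4 at the transition state was 0.05 Å too short. Not drawn is a hydrogen bond at the transition state and at the end, from H3 to a bridging oxygen. The thermal terms stem from the potential without the correction.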